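`[F:4][C:3][Cl:9].C[SiH:2](C)c1cccc(Cl)c1`

Let's start with what sits on the board. C3 carries two substituents, the fluorine F4 and the chlorine Cl9. Si2 carries two methyl groups, an aryl ring with a chlorine at its meta position, and the hydrogen H2. Here is the step as drawn: `[F:4][C:3][Cl:9].C[SiH:2](C)c1cccc(Cl)c1>>C[Si:2](C)(c1cccc(Cl)c1)[C@@H:3]([F:4])[Cl:9]`. As drawn, from left to right, this step is an insertion of a singlet carbene into the Si-H bond of a hydrosilane. At C3 two new bonds form, C3-Si2 and C3-H2, and Si2-H2 breaks. On the right of the arrow, C3 holds silicon, hydrogen, fluorine and chlorine.

So we have one saddle point between these structures, and we want to write its barrier on the board. How high is it? Which kind of energy do we mean, and from which zero do we count?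

We need a convention before we write any energy: here the level is ωB97M-V/def2-TZVP//B3LYP-D3(BJ)/def2-SVP in the gas phase, energies are told in electronic energy and a barrier is measured from the separated molecules, save where something else is named. The calculation gives a 3.9 kcal/mol barrier at ωB97M-V/def2-TZVP//B3LYP-D3(BJ)/def2-SVP in the gas phase, in electronic energy, above the separated molecules. Now we go along the kinds of energy, one at a time. With zero-point energy we write a 4.7 kcal/mol barrier at ωB97M-V/def2-TZVP//B3LYP-D3(BJ)/def2-SVP in the gas phase, in electronic energy with zero-point energy, above the separated molecules. The enthalpy entry is a 4.2 kcal/mol barrier at ωB97M-V/def2-TZVP//B3LYP-D3(BJ)/def2-SVP in the gas phase, in enthalpy, above the separated molecules.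

The free energy of activation is the difference in Gibbs free energy between the saddle point and its starting point, at a stated temperature and standard state. For free energy, the board now carries a 17.5 kcal/mol barrier at ωB97M-V/def2-TZVP//B3LYP-D3(BJ)/def2-SVP in the gas phase, in free energy (harmonic, 1 atm), above the separated molecules. The treatment of the low modes brings us to a 17.9 kcal/mol barrier at ωB97M-V/def2-TZVP//B3LYP-D3(BJ)/def2-SVP in the gas phase, in free energy (low modes after Grimme, 1 atm), above the separated molecules. The standard state is the remaining entry on our list, and here we have a 15.6 kcal/mol barrier at ωB97M-V/def2-TZVP//B3LYP-D3(BJ)/def2-SVP in the gas phase, in free energy (harmonic, 1 M), above the separated molecules. With both choices made, we arrive at a 16.0 kcal/mol barrier at ωB97M-V/def2-TZVP//B3LYP-D3(BJ)/def2-SVP in the gas phase, in free energy (low modes after Grimme, 1 M), above the separated molecules.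

All of these count from the separated molecules. The two partners also form a complex, and that gives us a second zero. What do we write from there? In the calculation we find a 7.8 kcal/mol barrier at ωB97M-V/def2-TZVP//B3LYP-D3(BJ)/def2-SVP in the gas phase, in electronic energy, above the complex of the two partners. For free energy, the same zero carries a 9.6 kcal/mol barrier at ωB97M-V/def2-TZVP//B3LYP-D3(BJ)/def2-SVP in the gas phase, in free energy (low modes after Grimme, 1 M), above the complex of the two partners. Counted from the complex of the two partners the barrier in electronic energy at B3LYP-D3(BJ)/def2-SVP in the gas phase is 5.4 kcal/mol higher than counted from the separated molecules. One caution: in a basis of this size each partner borrows the other's basis functions once the two are close, which lowers the complex and the transition state by a few kcal/mol against the separated molecules (basis-set superposition).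

Where does the step lead? The path shows a -67.5 kcal/mol reaction energy at ωB97M-V/def2-TZVP//B3LYP-D3(BJ)/def2-SVP in the gas phase, in electronic energy, between the minima at the two ends of the path. The step has a -69.7 kcal/mol reaction energy at B3LYP-D3(BJ)/def2-SVP in the gas phase, in electronic energy, between the minima at the two ends of the path.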